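The diazo compound `COC(=O)[CH:6]=[N+:4]=[N-:9]` carries an ester group and one hydrogen on C6. Next to C6 stands N4, the central nitrogen with the formal positive charge, and beyond it N9, the terminal nitrogen with the formal negative charge. The alkyne `C[C:7]#[C:5]C1CCC1` has no hydrogen on either end of its triple bond: C7 bears a methyl group, and C5 bears a cyclobutyl ring. C6 and N9 are the two ends of the three-atom unit, and C5 and C7 are the two ends of the triple bond. Two pairings of these ends exist, and each gives a ring of five atoms.

Path 2 is `COC(=O)[CH:6]=[N+:4]=[N-:9].C[C:7]#[C:5]C1CCC1>>COC(=O)[C@@H:6]1[N:4]=[N:9][C:7](C)=[C:5]1C1CCC1`. Here C6-C5 forms and N9-C7 forms, which puts the cyclobutyl ring on the ring carbon beside C6 and the methyl group on the ring carbon beside N9. Path 1 is `COC(=O)[CH:6]=[N+:4]=[N-:9].C[C:7]#[C:5]C1CCC1>>COC(=O)[C@@H:6]1[N:4]=[N:9][C:5](C2CCC2)=[C:7]1C`. Here C6-C7 forms and N9-C5 forms, which swaps the two groups. On either path C6-N4 drops to a single bond, and C5 and C7 end up joined by a double bond. The two products are isomers.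

From the structures alone, the forecaster reasoned that the diazo ester would act as an electron-poor dipole and that the dialkyl alkyne would act as the electron-rich partner. It reasoned that the filled orbital of the alkyne would meet an empty orbital of the dipole concentrated on C6, a premise that is probably mistaken, as the low-lying empty orbitals of a diazo ester sit mainly on the nitrogens. The forecaster thought that alkyl donors would push the filled-orbital density away from the carbon bearing them. It reasoned that cyclobutyl would be the stronger donor of the two and that the larger coefficient would sit on C7. On the forecaster's premises, that would point to C6 bonding with C7. The forecaster expected that the ester would take up room near the forming carbon-carbon bond. It reasoned that the methyl group should sit better beside C6 and that the cyclobutyl ring should go toward the slim nitrogen terminus. The forecaster expected that path 1 would have the lower barrier.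

The level is ωB97M-V/def2-TZVP//B3LYP-D3(BJ)/def2-SVP in the gas phase, the energies are given in electronic energy and a barrier is counted from the separated molecules, unless something else is named. On the two barriers, the blind forecast that path 1 would have the lower barrier does not hold: the barrier in electronic energy above the separated molecules at ωB97M-V/def2-TZVP//B3LYP-D3(BJ)/def2-SVP in the gas phase on path 1, 20.8 kcal/mol, and that on path 2, 20.0 kcal/mol, are about the same.

In both transition states the reacting atoms form a ring of five atoms, and the non-reacting carbonyl group on C6 is s-trans, with its oxygen on the side of its bond to C6 away from the double bond C6-N4. The optimised saddle point of path 2 has C6-C5 at 2.27 Å and N9-C7 at 2.21 Å at the transition state of path 2. Path 1 has C6-C7 at 2.26 Å and N9-C5 at 2.22 Å at the transition state of path 1.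

By bond order is meant the Wiberg bond order in the IAO basis, at B3LYP-D3(BJ)/def2-SVP. On path 2, C6-C5 stands at 30% of its change in bond order at the transition state of path 2, and N9-C7 stands at 27% of its change in bond order. On path 1, C6-C7 stands at 30% of its change in bond order at the transition state of path 1, and N9-C5 stands at 27% of its change in bond order. The transition state is early in both paths.

For the gap between the two paths, the barrier in electronic energy above the separated molecules at ωB97M-V/def2-TZVP//B3LYP-D3(BJ)/def2-SVP in the gas phase of path 2 and that of path 1 lie 0.8 kcal/mol apart, which counts as about the same. Path 2 and path 1 lie too close to name a winner. Turning to the products, the reaction energy in electronic energy between the separate, relaxed molecules of the two sides at ωB97M-V/def2-TZVP//B3LYP-D3(BJ)/def2-SVP in the gas phase on path 1, -48.9 kcal/mol, and that on path 2, -48.6 kcal/mol, are about the same. Alongside these values, the barrier in electronic energy above the separated molecules at B3LYP-D3(BJ)/def2-SVP in the gas phase on path 2, 15.5 kcal/mol, is lower than that on path 1, 16.6 kcal/mol.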